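The bonds to be made and broken are named by the labels in this reaction: `CCC[C:9]#[N+:1][N-:2][CH:5]=[CH2:7]>>CCC[C:9]1=[N:1][N:2]=[CH:5][CH2:7]1`. As drawn, from left to right, this step is a 1,5-electrocyclisation of an N-vinyl nitrile imine.

One bond has to be made from nothing: C9-C7, a new carbon-carbon bond. No bond has to be cut outright, as drawn, and no atom leaves. The starting material, `[CH2:7]=[CH:5][N-:2][N+:1]#[C:9]CCC`, is an open chain. A propyl group is attached to C9, and C9 is joined to N1 by a triple bond. N1 carries a formal positive charge and is bonded to N2, which carries a formal negative charge. N2 holds the vinyl group through C5. That carbon bears one hydrogen and is double-bonded to C7, the methylene end of the chain with two hydrogens. The two carbons that have to meet, C9 and C7, are the two ends of a run of five atoms, four bonds apart along the chain, so a ring closes when they join.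

The remaining work on the drawing is a reshuffling of multiple bonds. C5-C7 drops to a single bond. C9-N1 goes from a triple bond to a double bond. N2-C5 rises to a double bond. No hydrogen changes its atom, and the propyl group is untouched by any of these changes.

The product, `CCC[C:9]1=[N:1][N:2]=[CH:5][CH2:7]1`, is an isomer of the starting material with a new five-membered ring of C9, N1, N2, C5 and C7. It carries no formal charges, and C7 is now a ring methylene bonded to the propyl-bearing C9.

Geometries from B3LYP-D3(BJ)/def2-SVP; on them electronic energies in the gas phase, barriers from the reactant at its lowest located minimum. From M06-2X/def2-TZVP to ωB97M-V/def2-TZVP this step's barrier goes from 18.5 kcal/mol to 14.7 kcal/mol: by -3.8 kcal/mol. In its class, 100 steps computed alike, the same change comes to -4.1 kcal/mol in the median and to between -5.1 kcal/mol and -3.7 kcal/mol in eight of ten: this step lies inside that span. A next step of this class computed alike: its barrier at M06-2X/def2-TZVP plus the class's median, give or take 1.0 kcal/mol, is what to expect at ωB97M-V/def2-TZVP: it held in eight of ten or more of these steps. For this step the sum is 14.4 kcal/mol and the barrier at ωB97M-V/def2-TZVP 14.7 kcal/mol: 0.3 kcal/mol apart, within the allowance; with nothing added the two barriers lie 3.8 kcal/mol apart; this step is one of the 100 steps counted.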